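`c1coc(/[CH:4]=[CH:6]/[CH2:3][SiH3:8])c1`

Si8-C4 has to be made and Si8-C3 has to be broken in `c1coc(/[CH:4]=[CH:6]/[CH2:3][SiH3:8])c1>>c1coc([C@@H:4]([SiH3:8])[CH:6]=[CH2:3])c1`. As drawn, from left to right, this step is a 1,3-silyl shift of an allylsilane. The reactant `[SiH3:8][CH2:3]/[CH:6]=[CH:4]/c1ccco1` has a silyl group, with Si8 as its silicon atom, on the methylene carbon C3. C3 is bonded to C6, and C6 is joined by a double bond to C4, which carries the five-membered ring with its oxygen atom. The product `[CH2:3]=[CH:6][C@H:4]([SiH3:8])c1ccco1` has the same silyl group on C4, so C4 now bears the ring, the silyl group, C6 and one hydrogen atom. Four different groups surround C4 in this structure, and the drawing gives it a defined configuration. C3 ends as a methylene end joined to C6 by a double bond. Read from left to right, C3-C6 rises to a double bond and C6-C4 drops to a single bond. The ring keeps its bonds as drawn, and C6 stays bonded to both C3 and C4. The silicon atom therefore passes from one end of the chain of three carbon atoms to the other, and what remains open is how the path handles the two bonds at Si8.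

By bond order is meant the Wiberg bond order in the IAO basis, by charge the IAO charge. For the path, energies are given in electronic energy at B3LYP-D3(BJ)/def2-SVP in the gas phase, unless something else is named, and a barrier is counted from the minimum at the reactant end of the path. Attention goes to Si8 and its two carbon neighbours, C3 and C4. At 24% of the stretch of the path in which the bonds change the electronic energy at B3LYP-D3(BJ)/def2-SVP in the gas phase is 35.8 kcal/mol above the minimum at the reactant end of the path, with Si8-C4 at 2.59 Å (bond order 0.06), Si8-C3 at 2.09 Å (0.64). Where does the transition state lie? The transition state lies at 52% of the stretch of the path in which the bonds change. How high does it stand? The calculation gives a barrier of 48.6 kcal/mol in electronic energy above the minimum at the reactant end of the path at B3LYP-D3(BJ)/def2-SVP in the gas phase. Beside it stands a barrier of 47.9 kcal/mol in electronic energy above the minimum at the reactant end of the path at ωB97M-V/def2-TZVP//B3LYP-D3(BJ)/def2-SVP in the gas phase. Which of the two bonds at Si8 has come further at that saddle point? At the transition state, Si8-C3 is further along than Si8-C4. How much of the change in bond order has been made there? The two forming and breaking bonds have made 52% of their change in bond order at the transition state, on average: by that measure (under 40% early, over 60% late) it is central; where it lies on the way, in per cent of the stretch, is another measure. Along the path the bonds change in one stage. Do Si8-C3 and Si8-C4 change together or one after the other? Along the path Si8-C3 changes before Si8-C4. At which points of the stretch does each of the two bonds reach the middle of its change? Si8-C3 is half changed at 35% of the stretch of the path in which the bonds change, and Si8-C4 is half changed at 66% of that stretch. The next bond to look at is Si8-C4. At 74% of the stretch of the path in which the bonds change the electronic energy at B3LYP-D3(BJ)/def2-SVP in the gas phase is 40.3 kcal/mol above the minimum at the reactant end of the path, with Si8-C4 at 2.13 Å (bond order 0.57), Si8-C3 at 2.61 Å (0.07). At 74% of that stretch the path is not yet at its end: the energy there lies 32.2 kcal/mol above the minimum at the product end of the path. The step has a reaction energy in electronic energy between the minima at the two ends of the path at B3LYP-D3(BJ)/def2-SVP in the gas phase that comes to 8.1 kcal/mol.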